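The bonds that have to be made and broken are named by the labels of the reaction as drawn: `CC[C:3](C(=O)OC)=[CH2:5].C[C:4](=[O:7])[O:9][OH:10]>>CC[C@@:3]1(C(=O)OC)[CH2:5][O:10]1.C[C:4]([OH:7])=[O:9]`. As drawn, from left to right, this step is an epoxidation of an alkene by a peracid (the Prilezhaev reaction).

Three bonds are new and two are lost: C5-O10, C3-O10 and H10-O7 form, while O10-H10 and O10-O9 break. The alkene is `[CH2:5]=[C:3](CC)C(=O)OC`, a methyl ester in which a carbon-carbon double bond joins C3 to the methylene end, C5. Beyond that double bond, C3 bears an ethyl group and the ester group and has no hydrogen, whereas C5 bears two hydrogens. The two alkene carbons are therefore substituted unequally as drawn. The oxidant is `C[C:4](=[O:7])[O:9][OH:10]`, peracetic acid. Its carbon C4 bears a methyl group, is doubly bonded to O7 and singly bonded to O9. The chain continues from O9 to O10, and O10 ends it, carrying the hydrogen H10.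

O10 is the oxygen that both alkene carbons take up, and it gives up both of the bonds it has in the peracid. H10 passes to O7, a different oxygen of the same molecule. Three further bonds change their order as drawn: C5-C3 drops to a single bond, C4-O7 drops to a single bond, and O9-C4 rises to a double bond. The ethyl group, the ester group and the methyl group on C4 carry no changing bond. New in `CC[C@@:3]1(C(=O)OC)[CH2:5][O:10]1` is the three-membered ring of C3, C5 and O10, with C3 a stereocentre as drawn. The other product, `C[C:4](=[O:9])[OH:7]`, is acetic acid, with the former H10 now on O7.

Barriers from the separated molecules, in electronic energy, in the gas phase, on geometries optimised at B3LYP-D3(BJ)/def2-SVP. The barrier of this step: 11.6 kcal/mol at B3LYP-D3(BJ)/def2-SVP; 14.5 kcal/mol at B3LYP-D3(BJ)/def2-TZVP; the move, +2.9 kcal/mol. For that change the class's median is +1.9 kcal/mol over 149 steps computed alike; eight of ten lie between +0.8 kcal/mol and +3.1 kcal/mol; this step lies inside that span. Add the class's median to a barrier at B3LYP-D3(BJ)/def2-SVP: in eight of ten or more of these steps the sum lay within 1.2 kcal/mol of the barrier at B3LYP-D3(BJ)/def2-TZVP; on a next step of the class allow for as much. For this step the sum is 13.5 kcal/mol and the barrier at B3LYP-D3(BJ)/def2-TZVP 14.5 kcal/mol: 1.0 kcal/mol apart, within the allowance.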